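A: In `C[C@@H:4]1[C:8](C(=O)C(F)(F)F)=[CH:2][CH2:5][S:7]1(=O)=O>>C/[CH:4]=[C:8](\C(=O)C(F)(F)F)[CH:2]=[CH2:5].O=[S:7]=O`, C4 carries a methyl group and is bonded to S7, C8 beside it carries the trifluoroacetyl group, and S7 carries two oxygens.

B: What sits on the other carbon bonded to S7?

A: C5 is a methylene end joined to C2, and C2 is double-bonded to C8.

B: Which bonds change?

A: C4-S7 and C5-S7 break. C4-C8 rises to a double bond, C2-C5 rises to a double bond, and C8-C2 drops to a single bond.

A: The step drawn here, read from left to right, is a cheletropic loss of sulfur dioxide from a 3-sulfolene to a diene.

B: What height would one expect from the structures?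

A: The forecaster reasoned that the cost of breaking two carbon-sulfur bonds would dominate the barrier. It thought that the forming pi bonds would repay only part of that cost. The forecaster argued that the trifluoroacetyl group would loosen those bonds and lower the barrier a little. It reasoned that the methyl group on C4 would stabilise partial radical or cationic character there and lower the barrier modestly. The forecaster judged neither effect to be large.

B: And the energy of the whole step?

A: The forecaster reasoned that two bonds to sulfur and one pi bond would be exchanged for two carbon-carbon pi bonds and a very stable sulfur dioxide. It expected the conjugated, substituted diene to help and the products to lie slightly above the reactant.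

B: So how high is the climb?

A: Unless something else is named, an energy here is an electronic energy at ωB97M-V/def2-TZVP on geometries from B3LYP-D3(BJ)/def2-SVP in the gas phase, and a barrier is counted from the reactant at its lowest located minimum. The calculation finds a barrier in electronic energy above the reactant at its lowest located minimum at ωB97M-V/def2-TZVP//B3LYP-D3(BJ)/def2-SVP in the gas phase that comes to 35.0 kcal/mol.

B: And the forecast of that climb?

A: The blind forecast of 33.0 kcal/mol for the barrier in electronic energy above the reactant at its lowest located minimum at ωB97M-V/def2-TZVP//B3LYP-D3(BJ)/def2-SVP in the gas phase lies 2.0 kcal/mol under the calculated value and counts as a hit.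

B: Is there a second starting point for the count?

A: There is: the path carries a barrier in electronic energy above the minimum at the reactant end of the path at ωB97M-V/def2-TZVP//B3LYP-D3(BJ)/def2-SVP in the gas phase that comes to 35.0 kcal/mol.

B: Now keep the geometries and change the functional and basis.

A: With the saddle point and the minima on both sides kept as optimised at B3LYP-D3(BJ)/def2-SVP, the barrier in electronic energy above the reactant at its lowest located minimum in the gas phase comes to 21.1 kcal/mol at B3LYP-D3(BJ)/def2-SVP, 32.7 kcal/mol at M06-2X/def2-TZVP, 33.7 kcal/mol at PBE0-D3(BJ)/def2-TZVP, 31.3 kcal/mol at ωB97X-D/6-311+G(d,p) and 35.0 kcal/mol at ωB97M-V/def2-TZVP.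

B: Set each against the level of the geometries.

A: In electronic energy in the gas phase, the change from B3LYP-D3(BJ)/def2-SVP to M06-2X/def2-TZVP//B3LYP-D3(BJ)/def2-SVP raises the barrier, counted from the reactant at its lowest located minimum, by 11.6 kcal/mol. Next, in electronic energy in the gas phase, the change from B3LYP-D3(BJ)/def2-SVP to PBE0-D3(BJ)/def2-TZVP//B3LYP-D3(BJ)/def2-SVP raises the barrier, counted from the reactant at its lowest located minimum, by 12.6 kcal/mol. The third comparison is this: in electronic energy in the gas phase, the change from B3LYP-D3(BJ)/def2-SVP to ωB97X-D/6-311+G(d,p)//B3LYP-D3(BJ)/def2-SVP raises the barrier, counted from the reactant at its lowest located minimum, by 10.2 kcal/mol.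

B: What does a continuum around the molecule do?

A: Going from the gas phase to a conductor-like polarizable continuum model of acetonitrile at B3LYP-D3(BJ)/def2-SVP, in electronic energy, raises the barrier, counted from the reactant at its lowest located minimum, by 2.0 kcal/mol. Likewise, going from the gas phase to the SMD (solvation model based on density) continuum model of acetonitrile at B3LYP-D3(BJ)/def2-SVP, in electronic energy, raises the barrier, counted from the reactant at its lowest located minimum, by 2.0 kcal/mol. For the other medium, going from the gas phase to a conductor-like polarizable continuum model of toluene at B3LYP-D3(BJ)/def2-SVP, in electronic energy, raises the barrier, counted from the reactant at its lowest located minimum, by 1.2 kcal/mol. With the second model, going from the gas phase to the SMD (solvation model based on density) continuum model of toluene at B3LYP-D3(BJ)/def2-SVP, in electronic energy, moves the barrier, counted from the reactant at its lowest located minimum, by 0.9 kcal/mol, which counts as about the same.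

B: Where does the step lead?

A: The step ends with a reaction energy in electronic energy between the minima at the two ends of the path at ωB97M-V/def2-TZVP//B3LYP-D3(BJ)/def2-SVP in the gas phase that comes to 15.6 kcal/mol. It also shows a reaction energy in electronic energy between the minima at the two ends of the path at B3LYP-D3(BJ)/def2-SVP in the gas phase that comes to 2.6 kcal/mol. The step has a reaction energy in electronic energy between the separate, relaxed molecules of the two sides at ωB97M-V/def2-TZVP//B3LYP-D3(BJ)/def2-SVP in the gas phase that comes to 21.0 kcal/mol. The blind forecast of 8.0 kcal/mol for the reaction energy in electronic energy between the separate, relaxed molecules of the two sides at ωB97M-V/def2-TZVP//B3LYP-D3(BJ)/def2-SVP in the gas phase lies 13.0 kcal/mol under the calculated value.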